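`CC/[CH:2]=[CH:5]/[CH:4]=[CH2:6].N#C[C:8]#[CH:9]>>CC[C@H:2]1[CH:5]=[CH:4][CH2:6][C:8](C#N)=[CH:9]1`

`O=S(=O)(c1ccccc1)/[CH:2]=[CH:5]/[CH:4]=[CH2:6].N#C[C:8]#[CH:9]>>N#C[C:8]1=[CH:9][C@@H:2](S(=O)(=O)c2ccccc2)[CH:5]=[CH:4][CH2:6]1`

Read from left to right, both reactions drawn here are of one class: each is a Diels-Alder reaction with an alkyne as the dienophile.

What stays the same in the ethyl member and the phenylsulfonyl member is the alkyne and the four-carbon backbone of the diene. The alkyne is a small three-carbon molecule: C9 carries a hydrogen, C8 carries the cyano group, and C8-C9 is the triple bond. The diene runs through C2, C5, C4 and C6, with double bonds at C2-C5 and C4-C6 and a single bond at C4-C5 between them. C6 is the methylene end.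

In both reactions two new bonds form, C6-C8 and C2-C9, and these close a ring. No bond breaks outright. C4-C6 drops to a single bond, C2-C5 drops to a single bond, C4-C5 rises to a double bond, and the triple bond C8-C9 becomes a double bond.

The one group that is changed sits directly on a reacting atom: C2, which gains the bond to C9. In the ethyl member C2 carries an ethyl group. In the phenylsulfonyl member C2 carries a phenylsulfonyl group, attached through sulfur, which also holds two oxygens and a phenyl ring.

Each product is a cyclohexadiene, a six-membered carbon ring with its double bonds at C4-C5 and C8-C9. C6 is now a ring methylene, C8 bears the cyano group, C9 stands between C8 and C2, and C2 bears a hydrogen and the changed group.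

The zero of both barriers is the separated molecules; a gap is called only where it is larger than 1.0 kcal/mol; the barriers are given in electronic energy, in the gas phase; each structure is the one optimised at B3LYP-D3(BJ)/def2-SVP, whatever the level of its energy.

The ethyl member's barrier stands at 21.0 kcal/mol and the phenylsulfonyl member's at 19.9 kcal/mol at B3LYP/def2-SVP; the gap is 1.1 kcal/mol, and the lower barrier is the phenylsulfonyl member's.

The barriers at B3LYP-D3(BJ)/def2-SVP are 13.4 kcal/mol for the ethyl member and 10.8 kcal/mol for the phenylsulfonyl member; between the two lies a gap of 2.6 kcal/mol, the phenylsulfonyl member being the lower.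

Between B3LYP/def2-SVP and B3LYP-D3(BJ)/def2-SVP the two barriers move by -7.6 kcal/mol (the ethyl member) and -9.1 kcal/mol (the phenylsulfonyl member): the gap (the phenylsulfonyl member's barrier less the ethyl member's) goes from -1.1 kcal/mol to -2.6 kcal/mol and so moves by 1.5 kcal/mol.

Across 215 counted pairs of 239 reactions in this class, the median size of a barrier's move is 8.9 kcal/mol, that of a gap's move 0.4 kcal/mol; 1.2 kcal/mol or less is the move of eight gaps in ten; of the 133 pairs with a called gap at B3LYP/def2-SVP the order is the same at B3LYP-D3(BJ)/def2-SVP for 114, the other way round for none and too close to call for 19; the class's count takes in this pair too.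

For a further pair of this class, the estimate of the gap at B3LYP-D3(BJ)/def2-SVP is the gap at B3LYP/def2-SVP, to within 1.2 kcal/mol in eight cases of ten; a single barrier is another matter: its median move, 8.9 kcal/mol, is at least twice the gap's, 0.4 kcal/mol; none of these numbers says how accurate either level is.

With 1.5 kcal/mol, the move of this pair's gap lies beyond the allowance of 1.2 kcal/mol; the phenylsulfonyl member has the lower barrier at B3LYP/def2-SVP and at B3LYP-D3(BJ)/def2-SVP alike: the order holds.

How often such an estimate holds was counted on some computed cases of the class; for further cases it may hold less often.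

On the same geometries the more reliable ωB97M-V/def2-TZVP gives barriers of 19.0 kcal/mol for the ethyl member and 18.1 kcal/mol for the phenylsulfonyl member. By those values the two barriers are too close to rank.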